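Which groups sit on the reacting atoms? The step as drawn is `C=C/[CH:5]=[N+:2](/C)[O-:3].CO/[CH:6]=[CH:7]/C>>C=C[C@@H:5]1[N:2](C)[O:3][C@@H:6](OC)[C@@H:7]1C`. A vinyl group stands on C5, and C5 is double-bonded to N2. N2 carries a methyl group and O3, the atom with the formal negative charge. A methoxy group stands on C6 and a methyl group on C7.

As drawn, from left to right, this step is a 1,3-dipolar cycloaddition of a nitrone to an alkene.

Which bonds must change? C5-C7 forms and O3-C6 forms. C5-N2 drops to a single bond and C7-C6 drops to a single bond. At the transition state the reacting atoms form a ring of five atoms, in the exo shape. Endo and exo go by the alkene's methyl group here, and not by its ether group.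

How hard should the approach be? The forecaster reasoned that the vinyl group would extend the conjugation of the dipole and ease the approach. The methyl group on C7 should add mild resistance at the forming C5-C7 bond. The forecaster expected a barrier a little above that of an unsubstituted pair, because of the trans-disubstituted alkene and the vinyl conjugation that would have to twist partly away as C5 pyramidalizes.

How far downhill should the step run? The forecaster reasoned that two pi bonds would be traded for two sigma bonds in a five-membered ring, and it expected the lost conjugation to trim the gain a bit.

How high is the barrier, then? Here the level is ωB97M-V/def2-TZVP//B3LYP-D3(BJ)/def2-SVP in the gas phase, energies are told in electronic energy and a barrier is measured from the separated molecules, save where something else is named. The calculation finds a barrier of 17.0 kcal/mol above the separated molecules, in electronic energy at ωB97M-V/def2-TZVP//B3LYP-D3(BJ)/def2-SVP in the gas phase. The blind forecast of 14.0 kcal/mol for the barrier in electronic energy above the separated molecules at ωB97M-V/def2-TZVP//B3LYP-D3(BJ)/def2-SVP in the gas phase was 3.0 kcal/mol too low.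

What does a change in the kind of energy do? Zero-point energy is the vibrational energy that a molecule keeps even in its lowest state. With that term added, the saddle point stands at a barrier of 18.1 kcal/mol above the separated molecules, in electronic energy with zero-point energy at ωB97M-V/def2-TZVP//B3LYP-D3(BJ)/def2-SVP in the gas phase.

Enthalpy comes next, with a barrier of 17.4 kcal/mol above the separated molecules, in enthalpy at ωB97M-V/def2-TZVP//B3LYP-D3(BJ)/def2-SVP in the gas phase.

Free energy brings a barrier of 31.5 kcal/mol above the separated molecules, in free energy (harmonic, 1 atm) at ωB97M-V/def2-TZVP//B3LYP-D3(BJ)/def2-SVP in the gas phase. The treatment of the low modes leads to a barrier of 31.8 kcal/mol above the separated molecules, in free energy (low modes after Grimme, 1 atm) at ωB97M-V/def2-TZVP//B3LYP-D3(BJ)/def2-SVP in the gas phase.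

The standard state is the remaining choice. In the harmonic treatment it leads to a barrier of 29.6 kcal/mol above the separated molecules, in free energy (harmonic, 1 M) at ωB97M-V/def2-TZVP//B3LYP-D3(BJ)/def2-SVP in the gas phase.

What do other levels give for the same structures? On the geometries optimised at B3LYP-D3(BJ)/def2-SVP, the saddle point's and those of the minima on both sides, the barrier in electronic energy above the separated molecules in the gas phase comes to 11.8 kcal/mol at B3LYP-D3(BJ)/def2-SVP, 21.4 kcal/mol at B3LYP/6-31G(d), 11.9 kcal/mol at B3LYP-D3(BJ)/6-31G(d), 11.2 kcal/mol at PBE0-D3(BJ)/def2-SVP and 17.0 kcal/mol at ωB97M-V/def2-TZVP.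

What does a surrounding medium do? Going from the gas phase to the SMD (solvation model based on density) continuum model of toluene at B3LYP-D3(BJ)/def2-SVP, in electronic energy, raises the barrier, counted from the separated molecules, by 2.5 kcal/mol. Going from the gas phase to the SMD (solvation model based on density) continuum model of acetonitrile at B3LYP-D3(BJ)/def2-SVP, in electronic energy, raises the barrier, counted from the separated molecules, by 3.8 kcal/mol.

Where does the step lead? The path shows a reaction energy that comes to -26.8 kcal/mol between the minima at the two ends of the path, in electronic energy at ωB97M-V/def2-TZVP//B3LYP-D3(BJ)/def2-SVP in the gas phase. The step yields a reaction energy that comes to -34.5 kcal/mol between the separate, relaxed molecules of the two sides, in electronic energy at ωB97M-V/def2-TZVP//B3LYP-D3(BJ)/def2-SVP in the gas phase. The blind forecast of -26.0 kcal/mol for the reaction energy in electronic energy between the separate, relaxed molecules of the two sides at ωB97M-V/def2-TZVP//B3LYP-D3(BJ)/def2-SVP in the gas phase was 8.5 kcal/mol too high.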